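In the step `[CH2:3]=[CH:6]/[CH:1]=[CH:7]\[CH3:9]>>[CH3:3]/[CH:6]=[CH:1]\[CH:7]=[CH2:9]`, a methyl group, C9 with its three hydrogens, H9 among them, sits at one end of a chain of five carbons, and a methylene end, C3, sits at the other. As drawn, from left to right, this step is a [1,5]-sigmatropic hydrogen shift. The reactant `C=C/C=C\C` is an open-chain conjugated diene: C3 is doubly bonded to C6, C6 is singly bonded to C1, and C1 is doubly bonded to C7, which carries the methyl carbon C9. C6, C1 and C7 each bear one hydrogen, and C3 bears two. The chain carries no heteroatom and no further carbon group, on the reacting atoms or elsewhere. The double bond C7-C1 is drawn cis, with C6 and C9 on the same side of it. The atom that changes its partner is H9: the H9-C9 bond breaks and a new bond H9-C3 forms, which carries this hydrogen from one end of the chain to the other. The C9-C7 bond rises to a double bond and the C1-C6 bond rises to a double bond, while C7-C1 drops to a single bond and C6-C3 drops to a single bond. What is new in the product `C=C/C=C\C` is a methyl group at C3 and a methylene end at C9, with the double bond C1-C6 drawn cis. Reactant and product are one compound, told apart by their labels alone. Both barriers are electronic energies in the gas phase, counted from the reactant at its lowest located minimum, on geometries from B3LYP-D3(BJ)/def2-SVP. This step's barrier is 39.1 kcal/mol at M06-2X/def2-TZVP and 39.3 kcal/mol at ωB97M-V/def2-TZVP: it moves by +0.2 kcal/mol. The 502 steps of its class computed alike show +0.2 kcal/mol in the median for that change, eight of ten between -0.4 kcal/mol and +1.0 kcal/mol: this step lies inside that span. A small median move, +0.2 kcal/mol: on a next step of this class computed alike allow for 0.8 kcal/mol around the barrier at M06-2X/def2-TZVP with the median added: so near the sum came to the barrier at ωB97M-V/def2-TZVP in eight of ten or more of these steps. Tried on this step: 39.3 kcal/mol expected, 39.3 kcal/mol found at ωB97M-V/def2-TZVP: off by 0.0 kcal/mol, inside the allowance.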